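Which bonds have to be made and broken in `COC(=O)[C:2]([C:5](C(=O)N(C)C)=[CH2:8])=[N+:4]=[N-:9]>>COC(=O)[C:2]1=[C:5](C(=O)N(C)C)[CH2:8][N:9]=[N:4]1`, and what sits at the reacting atoms?

The step drawn here, read from left to right, is a 1,5-electrocyclisation of a vinyldiazo compound to a 3H-pyrazole.

One bond has to be made: C8-N9 forms, between the methylene end of the vinyl group and the terminal nitrogen of the diazo unit. No connection between atoms has to be broken outright; what is lost is the second bond of two double bonds. C8-C5 drops to a single bond, while C5-C2 rises to a double bond. The diazo carbon C2 is drawn with a double bond to the inner nitrogen N4 in the reactant and with a single bond to it in the product. The reactant is an open chain of five atoms, N9, N4, C2, C5 and C8, with the diazo unit at one end and the methylene group at the other. In it, N4 carries a positive and N9 a negative formal charge. The product is a five-membered ring, closed by the new bond, and it is drawn with no formal charges. Both sides hold the same atoms, the product being an isomer of the reactant. At the reacting atoms, C2 bears the methyl ester group, C5 bears the dimethylamide group, and C8 carries two hydrogens.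

A single level serves throughout, B3LYP-D3(BJ)/def2-SVP in the gas phase, for geometries and harmonic frequencies too; throughout this class one molecule becomes another; the two reaction energies told here are taken between the reactant and the product, each at its lowest located minimum, as the product side's energy less the reactant side's; free energies are for ideal gases at 298.15 K, each species at 1 atm. In electronic energy the reaction energy is -3.2 kcal/mol, in free energy -1.4 kcal/mol: this step's correction comes to +1.8 kcal/mol. By itself the entropy term is +1.4 kcal/mol: no molecule is gained or lost, so little free motion is traded for vibration or back; the rest of the correction, +0.4 kcal/mol, is zero-point energy and thermal enthalpy. Leaving the class aside and counting all 14,077 computed steps in which one molecule becomes another, none larger than 26 non-hydrogen atoms, the middle one of the corrections is 0.0 kcal/mol; four in five stay between -1.7 kcal/mol and +2.8 kcal/mol; a step of an unknown class can go by its electronic reaction energy alone, give or take 2.8 kcal/mol. Counting this class alone, 97 steps give a median correction of +1.8 kcal/mol, four in five between +1.0 kcal/mol and +2.4 kcal/mol; the step told here stands inside that range. To estimate the reaction energy in free energy of a further step of this class, add 1.8 kcal/mol to its electronic reaction energy and allow 0.8 kcal/mol (how far that range reaches from its median); the margins told here describe the correction's spread, not the reaction energy's accuracy. On this step the coarser rule adds nothing: -3.2 kcal/mol against -1.4 kcal/mol computed, 1.8 kcal/mol apart, inside the coarser rule's margin of 2.8 kcal/mol. With the class's median, -3.2 kcal/mol plus 1.8 kcal/mol, the estimate for this step, -1.4 kcal/mol, meets the computed value to the tenth; the nearer estimate is the class's.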